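Read the groups off the drawing: `CC(C)(C)[C:5](=[O:6])[CH-:8][N+:3]#[C:7]C(F)(F)F>>CC(C)(C)[c:5]1[o:6][c:7](C(F)(F)F)[n:3][cH:8]1`. On the left, C5 carries a tert-butyl group and a double bond to O6, and it is joined to C8, the carbon with the formal negative charge and one hydrogen. C8 is bonded to N3, which has the formal positive charge and a triple bond to C7. The trifluoromethyl group stands on C7. The two atoms that meet, O6 and C7, are the ends of one chain: O6, C5, C8, N3, C7.

What changes between the two sides of the drawing? C7-O6 forms, and the chain closes into a ring through C5, O6, C7, N3 and C8. C5-O6 drops to a single bond, N3-C7 drops from a triple to a double bond, and C8-C5 gains double-bond character. The formal charges of the left side are gone on the right. The step drawn here, read from left to right, is a ring closure of a C-acyl nitrile ylide to an oxazole.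

That settles the bonds as drawn. How high is the saddle point between the two minima, and is its height one number or several?

A height needs a stated kind of energy, a zero, a level and a medium. Unless something else is named, an energy here is an electronic energy at ωB97M-V/def2-TZVP on geometries from B3LYP-D3(BJ)/def2-SVP in the gas phase and a barrier is counted from the reactant at its lowest located minimum. On that footing the ring closure has a barrier that comes to 3.0 kcal/mol in electronic energy above the reactant at its lowest located minimum at ωB97M-V/def2-TZVP//B3LYP-D3(BJ)/def2-SVP in the gas phase.

What becomes of that figure when the energy is taken at other levels? With the saddle point and the minima on both sides kept as optimised at B3LYP-D3(BJ)/def2-SVP, the barrier in electronic energy above the reactant at its lowest located minimum in the gas phase comes to 3.1 kcal/mol at B3LYP-D3(BJ)/def2-SVP, 2.3 kcal/mol at B3LYP-D3(BJ)/6-31G(d), 3.9 kcal/mol at B3LYP-D3(BJ)/def2-TZVP, 4.3 kcal/mol at ωB97X-D/def2-TZVP and 3.0 kcal/mol at ωB97M-V/def2-TZVP.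

How does each of these stand against the level that supplied the geometries? Two of the comparisons stay inside one functional. With B3LYP-D3(BJ)/def2-SVP as the reference, B3LYP-D3(BJ)/6-31G(d)//B3LYP-D3(BJ)/def2-SVP moves the barrier, counted from the reactant at its lowest located minimum, by no more than 0.8 kcal/mol, in electronic energy in the gas phase: the two values count as about the same. Next in line, with B3LYP-D3(BJ)/def2-SVP as the reference, B3LYP-D3(BJ)/def2-TZVP//B3LYP-D3(BJ)/def2-SVP moves the barrier, counted from the reactant at its lowest located minimum, by no more than 0.8 kcal/mol, in electronic energy in the gas phase: the two values count as about the same. The third comparison brings in another functional: with B3LYP-D3(BJ)/def2-SVP as the reference, ωB97X-D/def2-TZVP//B3LYP-D3(BJ)/def2-SVP gives a barrier, counted from the reactant at its lowest located minimum, that is 1.2 kcal/mol higher, in electronic energy in the gas phase.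

What happens to the barrier once a solvent enters the calculation? For acetonitrile, going from the gas phase to the SMD (solvation model based on density) continuum model of acetonitrile at B3LYP-D3(BJ)/def2-SVP, in electronic energy, raises the barrier, counted from the reactant at its lowest located minimum, by 1.2 kcal/mol. Toluene comes in two models. With the first, going from the gas phase to a conductor-like polarizable continuum model of toluene at B3LYP-D3(BJ)/def2-SVP, in electronic energy, moves the barrier, counted from the reactant at its lowest located minimum, by 0.6 kcal/mol: the two values count as about the same. With the second, going from the gas phase to the SMD (solvation model based on density) continuum model of toluene at B3LYP-D3(BJ)/def2-SVP, in electronic energy, moves the barrier, counted from the reactant at its lowest located minimum, by 0.9 kcal/mol: the two values count as about the same.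

Where does the step lead? The ring closure has a reaction energy that comes to -51.1 kcal/mol in electronic energy between the minima at the two ends of the path at ωB97M-V/def2-TZVP//B3LYP-D3(BJ)/def2-SVP in the gas phase. The step shows a reaction energy that comes to -43.5 kcal/mol in electronic energy between the minima at the two ends of the path at B3LYP-D3(BJ)/def2-SVP in the gas phase.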